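Look at the reactant, `COC(=O)C[C@@H:4]1[CH:2]=[CH:1][CH:7]=[CH:5]1`, and read off what sits where. You have a five-membered carbon ring. C4 is the one ring carbon with four single bonds: it carries H4 and a methylene group that leads on to a methyl ester. On either side of C4 stand C2 and C5, each the end of a double bond as drawn, and C1 and C7 close the ring between them.

Now the product, `COC(=O)C[C:4]1=[CH:2][CH:1]=[CH:7][CH2:5]1`. What has changed? H4 has left C4 and sits on the neighbouring ring carbon C5. In bond terms, H4-C4 breaks and H4-C5 forms. The double bonds are redrawn as well: C4-C2 rises to a double bond, C2-C1 drops to a single bond, C1-C7 rises to a double bond, and C7-C5 drops to a single bond. The side chain with the ester group stays where it was, on C4, and now it hangs on a carbon of a double bond. You see that one hydrogen hops to the next ring atom, and the ring itself stays closed.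

How high is the saddle point for this hop, and how does that number depend on the level named beside it? A word on conventions: what follows is electronic energy at B3LYP-D3(BJ)/def2-SVP in the gas phase wherever nothing else is named, with each barrier counted from the reactant at its lowest located minimum. The geometries were optimised at that level, and every other level is a single point on them. At the geometry's own level you meet a barrier in electronic energy above the reactant at its lowest located minimum at B3LYP-D3(BJ)/def2-SVP in the gas phase that comes to 24.2 kcal/mol. The step ends with a -3.0 kcal/mol reaction energy in electronic energy between the separate, relaxed molecules of the two sides at B3LYP-D3(BJ)/def2-SVP in the gas phase.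

Take the other levels by name, one at a time. What does the next one give? The class can note a barrier in electronic energy above the reactant at its lowest located minimum at PBE0-D3(BJ)/def2-TZVP//B3LYP-D3(BJ)/def2-SVP in the gas phase that comes to 22.4 kcal/mol. Against the starting level, in electronic energy in the gas phase, the change from B3LYP-D3(BJ)/def2-SVP to PBE0-D3(BJ)/def2-TZVP//B3LYP-D3(BJ)/def2-SVP lowers the barrier, counted from the reactant at its lowest located minimum, by 1.8 kcal/mol. For the two sides, this calculation yields a -2.7 kcal/mol reaction energy in electronic energy between the separate, relaxed molecules of the two sides at PBE0-D3(BJ)/def2-TZVP//B3LYP-D3(BJ)/def2-SVP in the gas phase.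

Next in line stands a barrier in electronic energy above the reactant at its lowest located minimum at ωB97M-V/def2-TZVP//B3LYP-D3(BJ)/def2-SVP in the gas phase that comes to 24.9 kcal/mol. Here, in electronic energy in the gas phase, the change from B3LYP-D3(BJ)/def2-SVP to ωB97M-V/def2-TZVP//B3LYP-D3(BJ)/def2-SVP moves the barrier, counted from the reactant at its lowest located minimum, by 0.7 kcal/mol, which counts as about the same. Beside it comes a -1.8 kcal/mol reaction energy in electronic energy between the separate, relaxed molecules of the two sides at ωB97M-V/def2-TZVP//B3LYP-D3(BJ)/def2-SVP in the gas phase.

One level remains, and it returns a barrier in electronic energy above the reactant at its lowest located minimum at ωB97X-D/def2-SVP//B3LYP-D3(BJ)/def2-SVP in the gas phase that comes to 23.6 kcal/mol. Its companion number is a -2.8 kcal/mol reaction energy in electronic energy between the separate, relaxed molecules of the two sides at ωB97X-D/def2-SVP//B3LYP-D3(BJ)/def2-SVP in the gas phase. And the shift? In electronic energy in the gas phase, the change from B3LYP-D3(BJ)/def2-SVP to ωB97X-D/def2-SVP//B3LYP-D3(BJ)/def2-SVP moves the barrier, counted from the reactant at its lowest located minimum, by 0.6 kcal/mol, which counts as about the same.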